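`C[S@@:4](=O)CC#N.C1CC1[C:6](=[O:5])[O:2][OH:7]`

Let me start with what is drawn. S4 carries a methyl group, an oxygen and a methylene that bears the cyano group. In the other molecule, C6 carries a cyclopropyl group, the carbonyl oxygen O5 and the oxygen O2. O2 is bonded to O7, and O7 holds H7. Here is the step: `C[S@@:4](=O)CC#N.C1CC1[C:6](=[O:5])[O:2][OH:7]>>C[S@@:4](=O)(CC#N)=[O:7].C1CC1[C:6]([OH:5])=[O:2]`. As drawn, from left to right, this step is an oxidation of a sulfoxide to a sulfone by a peracid. The barrier is computed for the neutral sulfoxide and the neutral peracid in the gas phase, so it gives no rate, and this step alone does not show how a sulfoxide compares with its sulfide.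

Now I read the bonds off the two sides. S4-O7 forms. O7-O2 breaks. O7-H7 breaks, and H7-O5 forms in the same step. That makes two bonds formed and two broken. C6-O5 drops to a single bond, and O2-C6 rises to a double bond.

I have one saddle point for this step. It was optimised at B3LYP-D3(BJ)/def2-SVP, and so were the minima on both sides. Every other level is a single point on those geometries. So I hold the structures still and change the level alone. How high is the barrier at each level? How far apart are the numbers? What does each level give for the reaction energy?

Unless the sentence names something else, read every energy as electronic energy at B3LYP-D3(BJ)/def2-SVP in the gas phase and every barrier as measured from the separated molecules.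

I take the shifts one at a time. In the calculation, with B3LYP-D3(BJ)/def2-SVP as the reference, B3LYP/def2-SVP//B3LYP-D3(BJ)/def2-SVP gives a barrier, counted from the separated molecules, that is 3.9 kcal/mol higher, in electronic energy in the gas phase. Next, a new functional on the same basis set: with B3LYP-D3(BJ)/def2-SVP as the reference, PBE0-D3(BJ)/def2-SVP//B3LYP-D3(BJ)/def2-SVP gives a barrier, counted from the separated molecules, that is 2.8 kcal/mol higher, in electronic energy in the gas phase. Then I keep that functional and change the basis set: with B3LYP-D3(BJ)/def2-SVP as the reference, PBE0-D3(BJ)/def2-TZVP//B3LYP-D3(BJ)/def2-SVP gives a barrier, counted from the separated molecules, that is 3.3 kcal/mol higher, in electronic energy in the gas phase. Two levels remain, both on that basis set. With B3LYP-D3(BJ)/def2-SVP as the reference, ωB97M-V/def2-TZVP//B3LYP-D3(BJ)/def2-SVP gives a barrier, counted from the separated molecules, that is 11.4 kcal/mol higher, in electronic energy in the gas phase. With B3LYP-D3(BJ)/def2-SVP as the reference, ωB97X-D/def2-TZVP//B3LYP-D3(BJ)/def2-SVP gives a barrier, counted from the separated molecules, that is 10.9 kcal/mol higher, in electronic energy in the gas phase.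

Now I want the barriers themselves, starting from the geometry's own level and keeping the same order. Level after level on the same structures (the saddle point and the minima on both sides, from B3LYP-D3(BJ)/def2-SVP), the barrier in electronic energy above the separated molecules in the gas phase reads 9.1 kcal/mol at B3LYP-D3(BJ)/def2-SVP, 13.0 kcal/mol at B3LYP/def2-SVP, 11.9 kcal/mol at PBE0-D3(BJ)/def2-SVP, 12.4 kcal/mol at PBE0-D3(BJ)/def2-TZVP, 20.5 kcal/mol at ωB97M-V/def2-TZVP and 20.0 kcal/mol at ωB97X-D/def2-TZVP.

That leaves the two ends of the step. What separates the relaxed reactants from the relaxed products? I start with a -50.9 kcal/mol reaction energy between the separate, relaxed molecules of the two sides, in electronic energy at B3LYP-D3(BJ)/def2-SVP in the gas phase. Next comes a -49.8 kcal/mol reaction energy between the separate, relaxed molecules of the two sides, in electronic energy at B3LYP/def2-SVP//B3LYP-D3(BJ)/def2-SVP in the gas phase, and then a -55.2 kcal/mol reaction energy between the separate, relaxed molecules of the two sides, in electronic energy at PBE0-D3(BJ)/def2-SVP//B3LYP-D3(BJ)/def2-SVP in the gas phase. On the other basis set I have a -69.4 kcal/mol reaction energy between the separate, relaxed molecules of the two sides, in electronic energy at PBE0-D3(BJ)/def2-TZVP//B3LYP-D3(BJ)/def2-SVP in the gas phase, and then a -68.6 kcal/mol reaction energy between the separate, relaxed molecules of the two sides, in electronic energy at ωB97M-V/def2-TZVP//B3LYP-D3(BJ)/def2-SVP in the gas phase. The list closes with a -69.9 kcal/mol reaction energy between the separate, relaxed molecules of the two sides, in electronic energy at ωB97X-D/def2-TZVP//B3LYP-D3(BJ)/def2-SVP in the gas phase.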